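Start at the reactant end and trust only what is drawn: `C1CC1[N+:5](=[CH2:7])[O-:1].C[N:6]=[CH2:8]>>C[N:6]1[O:1][N:5](C2CC2)[CH2:7][CH2:8]1`. As drawn, from left to right, this step is a 1,3-dipolar cycloaddition of a nitrone to an imine. This way round is computed here as a rival to the other one; whether partners of these two kinds take it in an experiment is not said here.

Take each partner in turn. In `[CH2:7]=[N+:5]([O-:1])C1CC1`, N5 carries a formal positive charge and O1 a formal negative charge. N5 is bonded to O1, doubly bonded to the methylene carbon C7, and attached to a three-membered carbon ring. In `[CH2:8]=[N:6]C`, N6 bears a methyl group and is doubly bonded to the methylene carbon C8. This partner carries no formal charge.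

The drawn product `C[N:6]1[CH2:8][CH2:7][N:5](C2CC2)[O:1]1` holds a five-membered ring. Walk round it and the atoms run N6, O1, N5, C7, C8 and back to N6. The three-membered ring stays on N5 and the methyl group stays on N6. Two bonds form: C7-C8 and O1-N6. C7-N5 drops to a single bond, and so does C8-N6.

A drawing gives neither distances nor energies. Those have to come from the calculation. For what follows, bond orders are Wiberg bond orders in the IAO basis and charges are IAO charges. Likewise, energies are given in electronic energy at B3LYP-D3(BJ)/def2-SVP in the gas phase, unless something else is named, and a barrier is counted from the complex of the two partners.

What separates C7 from C8, and O1 from N6, on the way up? In the calculation, 24% into the stretch of the path in which the bonds change, the electronic energy at B3LYP-D3(BJ)/def2-SVP in the gas phase stands at 10.1 kcal/mol above the complex of the two partners; C7-C8 is 2.37 Å long (bond order 0.14), O1-N6 is 2.43 Å long (0.09).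

Where does the transition state lie? Computed along the path, the transition state lies at 53% of the stretch of the path in which the bonds change. Does that place alone say how far the bonds have come? Judged by how far the bond changes have come at the transition state, 47% on average (under 40% early, over 60% late), the transition state is central; the per cent of the stretch says where it lies on the way, which is another measure. The path has a single stage.

How high, then, is the saddle point? The calculation arrives at a barrier in electronic energy above the complex of the two partners at B3LYP-D3(BJ)/def2-SVP in the gas phase that comes to 19.0 kcal/mol. Beside it stands a barrier in electronic energy above the complex of the two partners at ωB97M-V/def2-TZVP//B3LYP-D3(BJ)/def2-SVP in the gas phase that comes to 23.4 kcal/mol.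

What stands between C7 and C8, and between O1 and N6, on the far side of the saddle point? Along the computed path, 97% into the stretch of the path in which the bonds change, the electronic energy at B3LYP-D3(BJ)/def2-SVP in the gas phase stands at 10.2 kcal/mol above the complex of the two partners; C7-C8 is 1.56 Å long (bond order 0.94), O1-N6 is 1.68 Å long (0.76). For the step as a whole, the calculation finds a reaction energy in electronic energy between the minima at the two ends of the path at B3LYP-D3(BJ)/def2-SVP in the gas phase that comes to 8.5 kcal/mol.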